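`O=C1CC[N+:1](=[CH2:9])[N-:2]1.C[Se][CH:5]=[CH2:3]`

The methylene carbon C9 is double-bonded to the positively charged N1, and N1 is joined within a five-membered ring to the negatively charged N2. N2 also carries the ring's carbonyl carbon, and two ring methylene groups link that carbonyl carbon back to N1. In the other partner, C5 bears a methylseleno group and C3 is the terminal methylene carbon of the alkene. The step is drawn as `O=C1CC[N+:1](=[CH2:9])[N-:2]1.C[Se][CH:5]=[CH2:3]>>C[Se][C@H:5]1[CH2:9][N:1]2CCC(=O)[N:2]2[CH2:3]1`. The step drawn here, read from left to right, is a 1,3-dipolar cycloaddition of an azomethine imine to an alkene. Two bonds form, C9-C5 and N2-C3. C9-N1 drops to a single bond, and so does C5-C3. The carbonyl group and the two ring methylene groups take no part in these changes as drawn.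

From the structures, one would expect the methylseleno group on C5 to lower the barrier against an unsubstituted alkene. The carbonyl group next to N2 should stabilise the dipole and thereby raise the barrier. The conversion of two pi bonds into two sigma bonds should make the reaction downhill, and the loss of the dipole's stabilisation should temper that gain.

In what comes next, energies are given in electronic energy at ωB97M-V/def2-TZVP//B3LYP-D3(BJ)/def2-SVP in the gas phase and a barrier is counted from the separated molecules, unless something else is named. The calculation gives the exo transition state a 12.0 kcal/mol barrier at ωB97M-V/def2-TZVP//B3LYP-D3(BJ)/def2-SVP in the gas phase, in electronic energy, above the separated molecules. The blind forecast of 13.5 kcal/mol for the barrier in electronic energy above the separated molecules at ωB97M-V/def2-TZVP//B3LYP-D3(BJ)/def2-SVP in the gas phase was 1.5 kcal/mol too high, which counts as a hit.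

The same saddle point can be quoted in other kinds of energy. Next in the series comes a 13.5 kcal/mol barrier at ωB97M-V/def2-TZVP//B3LYP-D3(BJ)/def2-SVP in the gas phase, in electronic energy with zero-point energy, above the separated molecules. Then comes a 12.9 kcal/mol barrier at ωB97M-V/def2-TZVP//B3LYP-D3(BJ)/def2-SVP in the gas phase, in enthalpy, above the separated molecules. The series goes on to a 26.7 kcal/mol barrier at ωB97M-V/def2-TZVP//B3LYP-D3(BJ)/def2-SVP in the gas phase, in free energy (harmonic, 1 atm), above the separated molecules. The treatment of low modes after Grimme gives each vibration an entropy between that of a harmonic oscillator and that of a free rotor, closer to the rotor the softer the vibration, while zero-point energy and enthalpy stay harmonic. This treatment yields a 27.2 kcal/mol barrier at ωB97M-V/def2-TZVP//B3LYP-D3(BJ)/def2-SVP in the gas phase, in free energy (low modes after Grimme, 1 atm), above the separated molecules. A change of standard state gives a 25.3 kcal/mol barrier at ωB97M-V/def2-TZVP//B3LYP-D3(BJ)/def2-SVP in the gas phase, in free energy (low modes after Grimme, 1 M), above the separated molecules. Its harmonic counterpart is a 24.8 kcal/mol barrier at ωB97M-V/def2-TZVP//B3LYP-D3(BJ)/def2-SVP in the gas phase, in free energy (harmonic, 1 M), above the separated molecules.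

The zero of the count can also move. A new zero gives a 20.7 kcal/mol barrier at ωB97M-V/def2-TZVP//B3LYP-D3(BJ)/def2-SVP in the gas phase, in electronic energy, above the complex of the two partners. The same zero gives a 23.1 kcal/mol barrier at ωB97M-V/def2-TZVP//B3LYP-D3(BJ)/def2-SVP in the gas phase, in free energy (harmonic, 1 atm), above the complex of the two partners. With the low modes treated after Grimme, it gives a 22.5 kcal/mol barrier at ωB97M-V/def2-TZVP//B3LYP-D3(BJ)/def2-SVP in the gas phase, in free energy (low modes after Grimme, 1 atm), above the complex of the two partners.

The last question is where the step leads. The path ends with a reaction energy of -34.0 kcal/mol at ωB97M-V/def2-TZVP//B3LYP-D3(BJ)/def2-SVP in the gas phase, in electronic energy, between the minima at the two ends of the path. The step also has a reaction energy of -29.5 kcal/mol at B3LYP-D3(BJ)/def2-SVP in the gas phase, in electronic energy, between the minima at the two ends of the path. The full balance is a reaction energy of -46.3 kcal/mol at ωB97M-V/def2-TZVP//B3LYP-D3(BJ)/def2-SVP in the gas phase, in electronic energy, between the separate, relaxed molecules of the two sides. The blind forecast of -36.0 kcal/mol for the reaction energy in electronic energy between the separate, relaxed molecules of the two sides at ωB97M-V/def2-TZVP//B3LYP-D3(BJ)/def2-SVP in the gas phase was 10.3 kcal/mol too high.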